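Start with what you can read off `[CH2:9]=[C:3](C)[CH2:5][O:4][S@@:2](=O)Cc1ccccc1`. S2 carries a benzyl group, an oxo oxygen and O4. O4 links S2 to the methylene C5, and C5 sits on C3, which bears a methyl group and a double bond to the terminal methylene C9. Now put the whole change in front of you: `C[C:3](=[CH2:9])[CH2:5][O:4][S@@:2](=O)Cc1ccccc1>>C[C:3]([CH2:9][S:2](=O)(Cc1ccccc1)=[O:4])=[CH2:5]`. The step drawn here, read from left to right, is a [2,3] rearrangement of an allyl sulfinate to an allyl sulfone.

What has to happen? C5-O4 breaks and C9-S2 forms, so the three-carbon unit moves its attachment from C5 on oxygen to C9 on sulfur. In the same step, C3-C5 rises to a double bond, C9-C3 drops to a single bond and O4-S2 rises to a double bond. You should be asking two things. Does one of the two bonds move first, and is there any intermediate along the way?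

Go to the saddle point, where the reacting atoms S2, O4, C5, C3 and C9 form a ring of five atoms. How long are the two bonds there? The optimised structure has lengths of 2.58 Å for C9-S2 and 2.08 Å for C5-O4 at the transition state. For scale, the calculation has C5-O4 at 1.43 Å at the reactant end of the path and C9-S2 at 1.84 Å at the product end of the path.

Now for bond orders and charges: bond orders are Wiberg bond orders in the IAO basis and charges are IAO charges, at B3LYP-D3(BJ)/def2-SVP. How far has each bond come? C5-O4 has made 63% of its change in bond order at the transition state, and C9-S2 has made 27% of its change in bond order. Which moves first? Along the path C5-O4 changes before C9-S2. What about the charge on O4 as its bond to C5 stretches? The calculation has a charge of -0.57 e on O4 at the reactant end of the path and a charge of -0.76 e on O4 at the transition state.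

Where does the saddle point lie between the two ends? The transition state is central, and the path has a single stage.

How high is the climb? What follows is electronic energy with zero-point energy at ωB97M-V/def2-TZVP on geometries from B3LYP-D3(BJ)/def2-SVP in the gas phase, with each barrier counted from the reactant at its lowest located minimum, wherever nothing else is named. The step has a barrier of 35.5 kcal/mol at ωB97M-V/def2-TZVP//B3LYP-D3(BJ)/def2-SVP in the gas phase, in electronic energy with zero-point energy, above the reactant at its lowest located minimum. And where does it finish? It closes with a -10.4 kcal/mol reaction energy at ωB97M-V/def2-TZVP//B3LYP-D3(BJ)/def2-SVP in the gas phase, in electronic energy with zero-point energy, between the reactant and the product, each at its lowest located minimum.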